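How high is the barrier when this cobalt hydride passes its hydrogen to a terminal alkene? Take the step as drawn: `[CoH:6]<-1(<-[P:4](c2ccccc2)(c2ccccc2)c2ccccc2)(<-[CH:2](=[CH2:1]1)[C@@](C)(C[C@H](/C=C(\C)[C@H](CC=C(C)C)O)O)O)(<-[C-:5]#[O+])<-[C-]#[O+]>>[Co:6](<-[P:4](c1ccccc1)(c1ccccc1)c1ccccc1)(<-[C-]#[O+])([C@H:2]([CH3:1])[C@@](C)(C[C@@H](O)/C=C(/[C@H](CC=C(C)C)O)C)O)<-[C-:5]#[O+]`.

The change drawn is an insertion of an alkene into a cobalt-hydrogen bond that gives the branched alkyl. In the starting complex Co6 carries triphenylphosphine and two carbon monoxide ligands. H6 sits on the metal as well, and so does the alkene C1-C2, held side-on through both of its carbons. Of the two carbonyls, only the one through C5 carries a label. C2 is bonded to a tertiary alcohol carbon that also bears a methyl group, and the chain beyond it holds two further hydroxyl groups and two further alkenes, neither of them on the metal. In the end form of the drawing, cobalt sits on C2, a secondary carbon, and C1 has become a methyl group carrying the former H6. Energies and coordinates were produced by OrbMol v2, which is a neural network potential; OrbMol v2 approximates ωB97M-V/def2-TZVPD, and a small network taught at this level on similar steps corrected both geometries and energies. At the start the alkene is already lined up with the bond from Co6 to H6. At the start P4 stands opposite H6 on Co6, and at the end it still stands opposite H6. C1-H6 forms, and Co6-H6 and Co6-C1 pass into an agostic contact. The drawing leaves it out, but at the end H6 and C1 are still held by Co6, an agostic contact. The complex was taken as a singlet throughout.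

The forecaster had the structures, the type of step, the method and a remark on the start, and no number. The forecaster counted a metal already full of electrons and judged that moving H6 to C1 would leave an alkyl with an open site. It reasoned that the strong new bond at C1 was offset by the lost alkene hold and by that open site, and it allowed only a modest driving force. It judged that the phosphine weakened the metal-hydrogen bond somewhat, while the carbonyls drew away charge and kept the alkene hold moderate. It reasoned that little reorganisation was needed, and it looked for a low barrier. It expected cobalt on C2, a secondary carbon beside a crowded carbinol centre and the phosphine, to erode the driving force, though it judged that a neighbouring carbon-hydrogen bond or the nearby hydroxyl oxygen could fill the open site and leave the step slightly downhill. Last, it expected an early, tight saddle point, with H6 reaching toward C1 while still firmly held by the metal.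

Now the calculation answers the opening question. Counting starts at the first minimum, with gas-phase electronic energy. The step needs a climb of 1.8 kcal/mol to the saddle point. The barrier comes from one starting conformer. The guess for the barrier, 9.0 kcal/mol, came out 7.2 kcal/mol too high. Counted from the start, the final form is 2.4 kcal/mol lower. The guess for the end minus the start, -2.0 kcal/mol, lay 0.4 kcal/mol too high. The alkyl then faces a barrier that comes to 4.2 kcal/mol for the way back.

The moving hydrogen comes next. C1-H6 is 1.65 Å at the saddle point and 1.22 Å at the end. The guess of 1.70 Å for C1-H6 in the transition state ended up 0.05 Å too long. Co6-H6 is 1.47 Å at the start, 1.48 Å at the transition state and 1.61 Å at the end. For Co6-H6 in the transition state the guess was 1.54 Å, 0.06 Å too long. Co6-C1 goes from 2.16 Å through 2.11 Å in the transition structure to 2.12 Å. The rest of the alkene and the other ligands complete the picture. C2-C1 goes from 1.36 Å through 1.40 Å in the transition structure to 1.47 Å. At the transition state Co6-C2 is 2.11 Å, at the end 2.00 Å. Co6-C5 is 1.77 Å at the start, 1.79 Å in the transition state and 1.83 Å at the end. At the transition state Co6-P4 is 2.18 Å; it is 2.20 Å at the start and 2.14 Å at the end.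

Keep some limits in view when you use these figures. In one direction, forward or back, the barrier lies near the method's error. The electronic energies contain no zero-point energy, and a hydrogen moves in this step. Forms with the ligands rearranged were not computed. No other reactive group of the molecule was examined. This is one step of the cycle, from a complex taken as already formed. The drawing fixed which carbon ends on cobalt, and the calculation did not choose it.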